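`CO/[C:3]([CH3:8])=[CH:9]/[C:5](C)=[O:6]>>CO[C:3](=[CH2:8])/[CH:9]=[C:5](/C)[OH:6]`

`C[C:5](=[O:6])/[CH:9]=[C:3](/c1ccccc1)[CH3:8]>>C/[C:5]([OH:6])=[CH:9]/[C:3](c1ccccc1)=[CH2:8]`

The two reactions drawn here belong to one class: read from left to right, each is a [1,5] sigmatropic shift of hydrogen from a methyl group, cis to the carbonyl group, to the oxygen of an enone or enal, giving a dienol.

The single change between the two structures is the group on C3: a methoxy group, bound through its oxygen, in the methoxy member, and a phenyl ring, bound through a ring carbon, in the phenyl member. The rest of the two reactants is drawn alike. Each is a methyl ketone with the carbonyl pair C5 and O6; C5 is joined to C9, a carbon bearing one hydrogen, and C9 is double-bonded to C3, which also carries the methyl carbon C8. In both members H8-C8 breaks and H8-O6 forms. Between these two ends the drawing rearranges the chain: C8-C3 rises to a double bond, C3-C9 drops to a single bond, C9-C5 rises to a double bond, and C5-O6 drops to a single bond. The changed group sits on C3, an atom that keeps all its neighbours and forms or breaks no bond as drawn, directly next to C8, the carbon that gives up H8. Each product is a dienol, with a methylene end at C8 and a hydroxy group on C5, which keeps its methyl group; the methoxy group or the phenyl ring stays on C3.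

Gaps of 1.0 kcal/mol or less are left uncalled; the zero of both barriers is the reactant at its lowest located minimum; the kind of energy and the level stay the same throughout: electronic energy, at B3LYP-D3(BJ)/def2-SVP; each structure is the one optimised in the gas phase, with the solvent model added by a single-point calculation.

The methoxy member's barrier stands at 27.3 kcal/mol and the phenyl member's at 26.2 kcal/mol in the gas phase; between the two lies a gap of 1.1 kcal/mol, the phenyl member being the lower.

In a conductor-like polarizable continuum model of toluene the calculation gives 27.9 kcal/mol for the methoxy member and 26.9 kcal/mol for the phenyl member; with 1.0 kcal/mol between the two, the barriers are too close to call.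

Between the gas phase and the conductor-like model of toluene the two barriers move by +0.6 kcal/mol (the methoxy member) and +0.7 kcal/mol (the phenyl member); the gap between the two, counted as the phenyl member's barrier less the methoxy member's, changes from -1.1 kcal/mol to -1.0 kcal/mol, by 0.1 kcal/mol.

Over 148 counted pairs, made of 120 reactions of this class, the median size of a barrier's move is 0.6 kcal/mol, that of a gap's move 0.1 kcal/mol; 0.2 kcal/mol or less is the move of eight gaps in ten; taken over the 54 pairs whose gap is called in the gas phase: the same order in the conductor-like model of toluene in 48, the other order in none, too close to call in 6; the class's count takes in this pair too.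

For a further pair of this class, the estimate of the gap in the conductor-like model of toluene is the gap in the gas phase, to within 0.2 kcal/mol in eight cases of ten; against a gap's 0.1 kcal/mol, a barrier's own median move is 0.6 kcal/mol: twice as much or more; what is counted is what the change of medium does to a pair's gap, not the error of the continuum model.

The gap of this pair moves by 0.1 kcal/mol, which lies within the 0.2 kcal/mol that covers eight cases of ten; the phenyl member has the lower barrier in the gas phase; in the conductor-like model of toluene the two are too close to call.

How often such an estimate holds was counted on some computed cases of the class; for further cases it may hold less often.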